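The question is how high the barrier of this step lies, how long its two forming bonds are at the transition state, and how that transition state looks. The forecaster saw the structures, the bonds that change, the level and the medium; it saw no number of the calculation. The step as drawn is `C/[N:7]=[N+:4](\C)[N-:5]C1CC1.CO[CH:8]=[CH2:1]>>CO[C@H:8]1[N:5](C2CC2)[N:4](C)[N:7](C)[CH2:1]1`. The step drawn here, read from left to right, is a 1,3-dipolar cycloaddition of an azimine to an alkene. Partner A is `C/[N:7]=[N+:4](\C)[N-:5]C1CC1`, which bears N4, N5 and N7, and partner B is `[CH2:1]=[CH:8]OC`, which bears C1 and C8. N5 carries the cyclopropyl group and a formal negative charge. N4 carries a methyl group and a formal positive charge, and N7 carries a methyl group and is double bonded to N4. C8 carries the methoxy group, and C1 is a methylene end. N7-C1 and N5-C8 are the new bonds, and a five-membered ring closes.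

The forecaster reasoned that the methoxy group would donate into the double bond. It reasoned that C1 would then be the nucleophilic carbon and that C8 could bear positive charge. The forecaster expected C1 to attack N7, the electrophilic end of the chain, while N5 should approach C8. The forecaster argued that N7-C1 should be the more advanced bond, since that bond would carry electron density from the alkene into the dipole. The forecaster thought that N5-C8 would trail, since the methoxy oxygen should cushion the charge on C8. The forecaster guessed a length for each forming bond from this picture. The forecaster assumed an entropy cost and some distortion of the dipole, and it reasoned that a reactive anionic nitrogen meeting an electron-rich alkene should work against both. From these points the forecaster guessed a figure for the barrier. The forecaster concluded that the transition state would be early, with both forming bonds still long and the alkene only slightly pyramidalized.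

On the forming bonds, the calculation places N7-C1 at 2.02 Å at the transition state. The forecast of 2.15 Å for N7-C1 is 0.13 Å longer than the calculated value and counts as a hit. For the bond at the other end of the chain, the optimised structure has N5-C8 at 2.23 Å. The forecast of 2.40 Å for N5-C8 is 0.17 Å longer than the calculated value. The ring closes with N7-C1 at 1.45 Å at the product end of the path and N5-C8 at 1.47 Å.

The charges are IAO charges and the bond orders are of Wiberg's kind, in the IAO basis, at B3LYP-D3(BJ)/def2-SVP. How far have the bonds come? The saddle point has an N7-C1 bond order of 0.47 at the transition state and an N5-C8 bond order of 0.36. N7-C1 stands at 47% of its change in bond order, and N5-C8 stands at 37% of its change in bond order. Inside the partners there stand an N7-N4 bond order of 1.23, an N4-N5 bond order of 1.23 and a C1-C8 bond order of 1.41. The two forming bonds have made 42% of their change in bond order on average. The blind forecast that the transition state would be early does not hold: this is a central transition state. Along the path the bonds change in one stage.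

Next come the orbitals of the two partners: the gap from the HOMO of partner B to the LUMO of partner A at B3LYP-D3(BJ)/def2-SVP, 5.7 eV, is smaller than the gap from the HOMO of partner A to the LUMO of partner B at B3LYP-D3(BJ)/def2-SVP, 6.3 eV. At the saddle point, partner A has taken up 0.04 e of charge at the transition state, and partner B has given up 0.04 e of charge at the transition state.

The energies remain. The level is ωB97M-V/def2-TZVP//B3LYP-D3(BJ)/def2-SVP in the gas phase, the energies are given in free energy (low modes after Grimme, 1 M) and a barrier is counted from the separated molecules, unless something else is named. The path computed for this step runs through the exo saddle point. The step as a whole carries a -23.2 kcal/mol reaction energy between the separate, relaxed molecules of the two sides, in free energy (low modes after Grimme, 1 M) at ωB97M-V/def2-TZVP//B3LYP-D3(BJ)/def2-SVP in the gas phase. Reaching the saddle point begins with the cost of shape: the electronic distortion energy of partner A at B3LYP-D3(BJ)/def2-SVP in the gas phase, 22.1 kcal/mol, is larger than that of partner B, 10.9 kcal/mol. The two partners then meet with an electronic interaction energy of -15.8 kcal/mol between the two distorted partners at the transition state at B3LYP-D3(BJ)/def2-SVP in the gas phase. The profile of the electronic energy has a barrier that comes to 17.3 kcal/mol above the separated molecules, in electronic energy at B3LYP-D3(BJ)/def2-SVP in the gas phase. Turning to free energy, the step has a barrier that comes to 35.7 kcal/mol above the separated molecules, in free energy (low modes after Grimme, 1 M) at ωB97M-V/def2-TZVP//B3LYP-D3(BJ)/def2-SVP in the gas phase. The blind forecast of 22.0 kcal/mol for the barrier in free energy (low modes after Grimme, 1 M) above the separated molecules at ωB97M-V/def2-TZVP//B3LYP-D3(BJ)/def2-SVP in the gas phase lies 13.7 kcal/mol under the calculated value.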